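The groups at the reacting atoms stand in the drawn reaction `O=[N+]([O-])c1ccc(/[C:5]([CH3:6])=[CH:9]/[CH:8]=[O:7])cc1>>O=[N+]([O-])c1ccc([C:5](=[CH2:6])/[CH:9]=[CH:8]\[OH:7])cc1`: C5 carries the methyl carbon C6 and a benzene ring with a nitro group para to C5, and C9, which bears one hydrogen, carries the aldehyde carbon C8 with its oxygen O7. The step drawn here, read from left to right, is a [1,5] sigmatropic shift of hydrogen from a methyl group, cis to the carbonyl group, to the oxygen of an enone or enal, giving a dienol. On the left stands `[CH3:6]/[C:5](=[CH:9]\[CH:8]=[O:7])c1ccc([N+](=O)[O-])cc1`, an enal in which C6 bears three hydrogens, H6 among them, and C8 bears one hydrogen. C5 and C9 share a carbon-carbon double bond, and the methyl group and the aldehyde group lie cis across it. O7 is a carbonyl oxygen, bonded to C8 alone. On the right stands `[CH2:6]=[C:5](/[CH:9]=[CH:8]\[OH:7])c1ccc([N+](=O)[O-])cc1`, a dienol with a hydroxyl group on C8, made up of O7 and H6. H6 passes from C6 to O7: the H6-O7 bond is new on the product side, and the H6-C6 bond is gone. C6-C5 rises to a double bond, and C6 becomes a terminal methylene carbon bearing two hydrogens. C5-C9 drops to a single bond. C9-C8 rises to a double bond, with C5 and O7 cis across it. C8-O7 drops to a single bond. The two levels differ in how the energy is computed, not in the structures: the geometries are those of B3LYP-D3(BJ)/def2-SVP; electronic energies in the gas phase are used throughout; each reaction energy is taken between the reactant and the product, each at its lowest located minimum. At M06-2X/def2-TZVP this step's reaction energy is 5.5 kcal/mol; at ωB97M-V/def2-TZVP it is 7.4 kcal/mol: a shift of +1.9 kcal/mol. Over 153 counted steps of this class, the median shift is +1.8 kcal/mol and eight of ten fall between +1.5 kcal/mol and +2.0 kcal/mol; among those counted, this step lies inside that span. On a further step of the class, the class's rule gives that step's reaction energy at ωB97M-V/def2-TZVP as the one at M06-2X/def2-TZVP plus 1.8 kcal/mol; 0.3 kcal/mol is the margin (how far that span reaches from its median); it is the shift's spread that the margin measures: how near either level comes to the true value is another matter. Applied to this step, the rule turns 5.5 kcal/mol into 7.3 kcal/mol (plus 1.8 kcal/mol); the value computed at ωB97M-V/def2-TZVP is 7.4 kcal/mol; the two values lie 0.1 kcal/mol apart, inside the margin.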